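A student asks: when `[N-]=[N+]=O` adds across the double bond of `CCCC1=CCCCC1`, which end goes to which carbon, and how high is the barrier each way?

Let us begin with the drawing, with the atoms labelled this time: `CCC[C:5]1=[CH:3]CCCC1` and `[N-:4]=[N+:6]=[O:7]`. The double bond joins C5 and C3 within a six-membered ring. C5 carries the propyl group and has no hydrogen. C3 carries a single hydrogen. Each of the two has a ring methylene as its other neighbour. The small molecule is a chain of three atoms, N4, N6 and O7, with N6 in the middle, and its two ends are different atoms.

Each end must find a carbon, and that leaves two ways to pair them. One way is `[N-:4]=[N+:6]=[O:7].CCC[C:5]1=[CH:3]CCCC1>>CCC[C@:5]12CCCC[C@H:3]1[O:7][N:6]=[N:4]2`. Here O7-C3 forms and N4-C5 forms, and the product `CCC[C@]12CCCC[C@H]1ON=N2` has the propyl-bearing carbon at nitrogen. The other way is `[N-:4]=[N+:6]=[O:7].CCC[C:5]1=[CH:3]CCCC1>>CCC[C@:5]12CCCC[C@H:3]1[N:4]=[N:6][O:7]2`. Here O7-C5 forms and N4-C3 forms, and the product `CCC[C@:5]12CCCC[C@H:3]1[N:4]=[N:6][O:7]2` has the propyl-bearing carbon at oxygen. On both paths two bonds form, C3-C5 drops to a single bond and O7-N6 drops to a single bond.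

What would one guess from these structures? The forecaster reasoned that the propyl group would push the largest filled-orbital coefficient onto C3. It reasoned that C3 would then be the more nucleophilic carbon. The forecaster thought that N4 would be the electrophilic end of the small molecule. N4 should pair with C3, and the oxygen bond should close onto C5. Positive character should then develop on C5, where the propyl group and the ring could stabilize it. The forecaster expected that the path with the propyl-bearing carbon at oxygen would have the lower barrier.

Unless something else is named, an energy here is an electronic energy at ωB97M-V/def2-TZVP on geometries from B3LYP-D3(BJ)/def2-SVP in the gas phase and a barrier is counted from the separated molecules. The blind forecast that the propyl-bearing carbon at oxygen path would have the lower barrier does not hold: the barrier in electronic energy above the separated molecules at ωB97M-V/def2-TZVP//B3LYP-D3(BJ)/def2-SVP in the gas phase on the propyl-bearing carbon at nitrogen path, 29.6 kcal/mol, and that on the propyl-bearing carbon at oxygen path, 28.6 kcal/mol, are about the same.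

Now follow each path to its transition state. On both, the reacting atoms form a ring of five atoms there. Charges are IAO charges and bond orders are Wiberg bond orders in the IAO basis, at B3LYP-D3(BJ)/def2-SVP.

Look at the pairing of N4 with C5. O7-C3 stands at 36% of its change in bond order at the transition state of the propyl-bearing carbon at nitrogen path, and N4-C5 stands at 47% of its change in bond order. Now the pairing of N4 with C3. O7-C5 stands at 34% of its change in bond order at the transition state of the propyl-bearing carbon at oxygen path, and N4-C3 stands at 47% of its change in bond order. The transition state is central in both paths.

The two carbons of the old double bond show a charge of -0.07 e on C3 at the transition state of the propyl-bearing carbon at nitrogen path and a charge of 0.03 e on C5. The same two carbons on the rival path show a charge of 0.09 e on C5 at the transition state of the propyl-bearing carbon at oxygen path and a charge of -0.13 e on C3. For the other two atoms of the new bonds, the two paths are about the same in the charge on O7 and the charge on N4, all at the transition state.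

Past the transition state each path ends at its product, and the reaction energy in electronic energy between the separate, relaxed molecules of the two sides at ωB97M-V/def2-TZVP//B3LYP-D3(BJ)/def2-SVP in the gas phase on the propyl-bearing carbon at nitrogen path, -13.2 kcal/mol, and that on the propyl-bearing carbon at oxygen path, -13.5 kcal/mol, are about the same.

Back to the student's question of how high: the barrier in electronic energy above the separated molecules at ωB97M-V/def2-TZVP//B3LYP-D3(BJ)/def2-SVP in the gas phase of the propyl-bearing carbon at oxygen path and that of the propyl-bearing carbon at nitrogen path lie 1.0 kcal/mol apart, which counts as about the same. The propyl-bearing carbon at oxygen path and the propyl-bearing carbon at nitrogen path lie too close to name a winner. One last look, at the method that made the geometries: the barrier in electronic energy above the separated molecules at B3LYP-D3(BJ)/def2-SVP in the gas phase on the propyl-bearing carbon at nitrogen path, 24.2 kcal/mol, and that on the propyl-bearing carbon at oxygen path, 23.2 kcal/mol, are about the same.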